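`F[C:5][F:2].CC[C:8]#[C:4]F`

Take out your pencil, everyone. You have two bonds to make in this step, C5-C8 and C5-C4, and both of them start from the same carbon, C5. Nothing drawn has to break. Here is the reaction, with labels on the atoms that take part: `F[C:5][F:2].CC[C:8]#[C:4]F>>CC[C:8]1=[C:4](F)[C:5]1(F)[F:2]`. As drawn, from left to right, this step is an addition of a singlet carbene to an alkyne (a cyclopropene forms).

Read the left side with me. C5 has two neighbours only, F2 and a second fluorine, and you can see that it carries no hydrogen. The other partner is a short chain: an ethyl group stands on C8, C8 is joined to C4 by a triple bond, and C4 bears a fluorine. Now read the right side. C5, C8 and C4 make a ring of three atoms. The ethyl group is still on C8, the fluorine is still on C4, and C5 keeps both of its fluorines, so C5 ends up with four neighbours. C8-C4 is drawn triple on the left and double on the right.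

Your pencil has carried you this far. For the path itself you need the calculation, and you need two conventions. The level is B3LYP-D3(BJ)/def2-SVP in the gas phase, the energies are given in electronic energy and a barrier is counted from the complex of the two partners, unless something else is named. By bond order is meant the Wiberg bond order in the IAO basis, by charge the IAO charge.

Put your eye on C5 and its distances to C8 and C4. Where do these atoms stand near the start of the stretch in which the bonds change? Once 1% of the stretch of the path in which the bonds change lies behind, the electronic energy at B3LYP-D3(BJ)/def2-SVP in the gas phase has come to 1.3 kcal/mol above the complex of the two partners; C5-C8 measures 2.81 Å (bond order 0.07), C5-C4 measures 2.56 Å (0.08).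

Where does the transition state lie? The transition state comes at 24% of the stretch of the path in which the bonds change. How high does it stand? The calculation gives a barrier of 2.8 kcal/mol in electronic energy above the complex of the two partners at B3LYP-D3(BJ)/def2-SVP in the gas phase. Beside it stands a barrier of 5.6 kcal/mol in electronic energy above the complex of the two partners at ωB97M-V/def2-TZVP//B3LYP-D3(BJ)/def2-SVP in the gas phase. How far have the bond changes come at that point? Judged by how far the bond changes have come at the transition state, 21% on average (under 40% early, over 60% late), the transition state is early; the per cent of the stretch says where it lies on the way, which is another measure. Along the path the bonds change in one stage.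

Now return to C5, the carbon you began with. What do C5-C8 and C5-C4 look like at a point near the close of the stretch? Once 97% of the stretch of the path in which the bonds change lies behind, the electronic energy at B3LYP-D3(BJ)/def2-SVP in the gas phase has come to 40.9 kcal/mol below the complex of the two partners; C5-C8 measures 1.71 Å (bond order 0.79), C5-C4 measures 1.40 Å (1.08).

At 97% of that stretch the path is not yet at its end: the energy there lies 19.8 kcal/mol above the minimum at the product end of the path. The computed step comes with a reaction energy of -60.7 kcal/mol in electronic energy between the minima at the two ends of the path at B3LYP-D3(BJ)/def2-SVP in the gas phase.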